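The forecaster thought of a single thermal shift when it saw the two structures. Here they are, as drawn: `N#Cc1ccc(/[CH:4]=[CH:8]/[CH2:5][S:1][C:6]#[N:7])cc1>>N#Cc1ccc([C@H:4]([N:7]=[C:6]=[S:1])[CH:8]=[CH2:5])cc1`. The step drawn here, read from left to right, is a [3,3]-sigmatropic rearrangement of an allylic cyanate or thiocyanate to an isocyanate or isothiocyanate.

Reading the drawing: S1 sits between C5 and C6, and C6 is triple-bonded to N7. C5 is a methylene carbon joined to C8, C8 is double-bonded to C4, and C4 carries a benzene ring with a cyano group at the para position. In the product, N7 sits on C4, C6 links N7 and S1, and the double bond now lies between C5 and C8. So N7-C4 forms and S1-C5 breaks. C8-C4 drops to a single bond and C5-C8 rises to a double bond. C6-S1 rises to a double bond, and N7-C6 goes from triple to double.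

Back to the forecast. The forecaster assumed no intermediate on the way, and it pictured all six atoms of the shift in one ring at the transition state. The forecaster reasoned that positive charge on the allyl fragment would spread into the ring as sulfur left. That should loosen the transition state and should let S1-C5 stretch long while N7-C4 was still unformed. The forecaster thought the para cyano group would blunt this help. It also reasoned that the conjugation of the ring with C8-C4 would be lost in the product. That loss should pull the transition state toward the middle of the path. The forecaster expected a free-energy cost as well from bringing the linear thiocyanate over the allylic chain. It concluded with a value for the barrier and a distance for each of N7-C4 and S1-C5. It pictured the transition state as central.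

Now the calculation. Start with the bond that breaks: the optimised structures have an S1-C5 distance of 1.88 Å at the reactant end of the path and then an S1-C5 distance of 2.80 Å at the transition state. The forecast of 2.50 Å for S1-C5 turned out 0.30 Å too short. On the forming bond, the optimised structures show an N7-C4 distance of 1.44 Å at the product end of the path and then, going back along the path, an N7-C4 distance of 2.10 Å at the transition state. The forecast of 2.15 Å for N7-C4 turned out 0.05 Å too long, which counts as a hit.

How far have the bonds come? For this question, note that by bond order is meant the Wiberg bond order in the IAO basis, by charge the IAO charge, at B3LYP-D3(BJ)/def2-SVP. The two drawn changes come to N7-C4 with a bond order of 0.33 at the transition state and S1-C5 with a bond order of 0.21. The other ring bonds show C6-S1 with a bond order of 1.57 and C5-C8 with a bond order of 1.66. Alongside them stand N7-C6 with a bond order of 2.34 and C8-C4 with a bond order of 1.29. N7-C4 has covered 33% of the way to its product bond order, and S1-C5 has covered 78% of the way to its product bond order. The two forming and breaking bonds have made 55% of their change in bond order on average. For the balance between the two bonds, the calculation has a synchronicity of 0.60 at the transition state. On where the saddle point sits along the path, the blind forecast that the transition state would be central holds: the transition state is central. At the transition state, N7-C4 is less advanced than S1-C5. Along the path S1-C5 changes before N7-C4, and along the path the bonds change in one stage.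

Charges on the two ends of the thiocyanate group come next. The nitrogen end has N7 with a charge of -0.23 e at the reactant end of the path and then N7 with a charge of -0.32 e at the transition state. The sulfur end has S1 with a charge of 0.23 e at the reactant end of the path and then S1 with a charge of -0.02 e at the transition state.

Last come the energies: energies are given in free energy (harmonic, 1 M) at ωB97M-V/def2-TZVP//B3LYP-D3(BJ)/def2-SVP in the gas phase and a barrier is counted from the minimum at the reactant end of the path, unless something else is named. The overall step comes to a reaction energy of 0.1 kcal/mol in free energy (harmonic, 1 M) between the minima at the two ends of the path at ωB97M-V/def2-TZVP//B3LYP-D3(BJ)/def2-SVP in the gas phase. Going from the gas phase to the SMD (solvation model based on density) continuum model of acetonitrile at B3LYP-D3(BJ)/def2-SVP, in electronic energy, moves the barrier, counted from the reactant at its lowest located minimum, by 0.2 kcal/mol: the two values count as about the same. Going from the gas phase to the SMD (solvation model based on density) continuum model of toluene at B3LYP-D3(BJ)/def2-SVP, in electronic energy, moves the barrier, counted from the reactant at its lowest located minimum, by 0.3 kcal/mol: the two values count as about the same. The methods are the final comparison. One set of structures, the saddle point and the minima on both sides as optimised at B3LYP-D3(BJ)/def2-SVP, gives a barrier in free energy (harmonic, 1 M) above the minimum at the reactant end of the path in the gas phase of 19.1 kcal/mol at B3LYP-D3(BJ)/def2-SVP, 20.7 kcal/mol at B3LYP/6-31G(d), 27.3 kcal/mol at M06-2X/def2-TZVP, 26.4 kcal/mol at ωB97X-D/6-311+G(d,p) and 27.7 kcal/mol at ωB97M-V/def2-TZVP. The blind forecast of 26.0 kcal/mol for the barrier in free energy (harmonic, 1 M) above the minimum at the reactant end of the path at ωB97M-V/def2-TZVP//B3LYP-D3(BJ)/def2-SVP in the gas phase turned out 1.7 kcal/mol too low, which counts as a hit.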